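In `C/[C:5](=[N:8]\c1ccccc1F)[O:7][c:3]1ccccc1>>C[C:5]([N:8](c1ccccc1F)[c:3]1ccccc1)=[O:7]`, C5 bears a methyl group and is joined to N8 by a double bond and to O7 by a single bond. O7 carries a phenyl ring through its ipso carbon C3, and N8 carries a second aromatic ring, a phenyl ring with one fluorine on the carbon next to the one bonded to N8.

As drawn, from left to right, this step is a Chapman rearrangement.

The reactant is an aryl imidate. C5 has three neighbours: the methyl carbon, O7 and N8. O7 has two neighbours, C5 and C3, and N8 also has two, C5 and the fluorinated ring, with no hydrogen on it. C3 is an aromatic ring carbon, and its ring carries no substituent besides O7. The fluorine stands on the other ring, none of whose atoms has a label in the reaction. The reacting atoms make up the chain of C3, O7, C5 and N8, with C3 and N8 at its two ends. Neither side of the reaction shows a formal charge, and both sides have the same molecular formula.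

Four bonds change in the same step. C3-N8 forms and joins the two ends of the chain. C3-O7 breaks. O7-C5 rises to a double bond, and C5-N8 drops to a single bond. The methyl group stays on C5, and the fluorinated ring stays on N8. The product is a tertiary amide: N8 now bears three carbon groups, namely the acetyl carbon C5, the fluorinated ring and the phenyl ring through C3, while O7 is a carbonyl oxygen bonded to C5 alone.

Both barriers count from the reactant at its lowest located minimum, at B3LYP-D3(BJ)/def2-SVP in the gas phase, with geometries and harmonic frequencies of that level; in this class one molecule passes through the saddle point. The energy that vibrations keep at absolute zero, the zero-point energy, differs between starting point and saddle point: that difference is added. The barrier goes from 42.1 kcal/mol in electronic energy to 40.4 kcal/mol with zero-point energy: by -1.7 kcal/mol. 127 reactions of the class are counted: their median correction is -1.7 kcal/mol, and four of five run from -1.9 kcal/mol to -1.4 kcal/mol. For a further reaction of the class: its electronic barrier less 1.7 kcal/mol, margin 0.3 kcal/mol: enough in at least four of five counted reactions. For this reaction the median correction gives 40.4 kcal/mol, the computed barrier 40.4 kcal/mol: a gap of 0.0 kcal/mol, inside the margin.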